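The forecaster saw the structures, the bonds that change, the level and the medium. It saw no number of the calculation. I start where it started, with the step as drawn: `C[B:4](C)[C@H:1]1[CH:5]=[CH:9][CH:7]=[C:3]1F>>C[B:4](C)[C@@H:5]1[CH:1]=[C:3](F)[CH:7]=[CH:9]1`.

The step drawn here, read from left to right, is a [1,5]-sigmatropic shift of a boryl group around a cyclopentadiene ring.

I read the left side. The ring has five carbons. C1 is the saturated ring carbon, and B4 is bonded to it. B4 also carries two methyl groups. C3 carries the fluorine. C1 has two ring neighbours, C3 and C5. C5-C9 and C7-C3 are drawn double.

Now the right side. B4 is bonded to C5. The fluorine is still on C3. C7 and C9 are still in the ring. So B4-C1 breaks and B4-C5 forms. C1-C3 rises to a double bond, and C9-C7 rises to a double bond. C5-C9 drops to a single bond, and C7-C3 drops to a single bond. That settles what the drawing can tell me.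

Next, the forecaster's line of thought. The forecaster reasoned from the empty orbital on boron. It reasoned that this orbital would accept electron density from the ring as the old bond stretched. It argued that this help from boron would keep the barrier down. The forecaster thought the fluorine would weakly raise the barrier by drawing density from the ring. It assumed that the two methyl groups would raise it a little as well by making boron a weaker acid. The forecaster inferred a single figure for the barrier from these effects.

On the shape of the saddle point, the forecaster judged the step to be roughly balanced in energy. It pictured a bridged structure with boron shared between C1 and C5. A central transition state should go with that picture. The forecaster expected B4-C1 and B4-C5 to be stretched to nearly equal lengths. It reasoned that the fluorine would make the two sides marginally different. It expected B4-C1 to be a touch shorter than B4-C5.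

I take the calculation one question at a time: height, the two ends, the saddle point, then the bonds.

Before any height, one convention. Barriers are counted from the reactant at its lowest located minimum; unless something else is named they are given in free energy (harmonic, 1 atm), in the gas phase, at ωB97M-V/def2-TZVP//B3LYP-D3(BJ)/def2-SVP.

How high is the climb? The calculation gives a 4.4 kcal/mol barrier in free energy (harmonic, 1 atm) above the reactant at its lowest located minimum at ωB97M-V/def2-TZVP//B3LYP-D3(BJ)/def2-SVP in the gas phase. The blind forecast of 13.0 kcal/mol for the barrier in free energy (harmonic, 1 atm) above the reactant at its lowest located minimum at ωB97M-V/def2-TZVP//B3LYP-D3(BJ)/def2-SVP in the gas phase lies 8.6 kcal/mol over the calculated value.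

Next, the two ends of the step. Setting them side by side, I find a 0.0 kcal/mol reaction energy in free energy (harmonic, 1 atm) between the separate, relaxed molecules of the two sides at ωB97M-V/def2-TZVP//B3LYP-D3(BJ)/def2-SVP in the gas phase.

Now the saddle point. The optimised structure has a single imaginary frequency of 245i cm-1. The path runs in one stage.

What moves in that mode? B4-C5 makes up 58% of the stretching of the two forming and breaking bonds in the imaginary mode, and B4-C1 makes up 42% of the stretching of the two forming and breaking bonds in the imaginary mode.

Now the lengths, one bond at a time. The forming bond ends with B4-C5 at 1.61 Å at the product end of the path. Then I look at the saddle point and take B4-C5 at 1.79 Å at the transition state. The forecast of 2.15 Å for B4-C5 is 0.36 Å longer than the calculated value.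

The breaking bond starts from B4-C1 at 1.61 Å at the reactant end of the path. Next comes B4-C1 at 1.76 Å at the transition state. The forecast of 2.05 Å for B4-C1 is 0.29 Å longer than the calculated value.

Side by side, B4-C5 at the transition state, 1.79 Å, and B4-C1, 1.76 Å, are about the same.

Bond orders come next, and by bond order is meant the Wiberg bond order in the IAO basis, by charge the IAO charge, at B3LYP-D3(BJ)/def2-SVP. The two boron bonds show B4-C5 with a bond order of 0.53 at the transition state and B4-C1 with a bond order of 0.56.

The ring takes part as well. Two ring bonds are becoming double, and they carry C1-C3 with a bond order of 1.24 and C9-C7 with a bond order of 1.43. The other two are becoming single, and they carry C5-C9 with a bond order of 1.30 and C7-C3 with a bond order of 1.40.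

How far has each boron bond come? B4-C5 has made 55% of its change in bond order, and B4-C1 has made 43% of its change in bond order. The two forming and breaking bonds have made 49% of their change in bond order on average. The step has a synchronicity of 0.88 at the transition state.

That leaves the position of the saddle point on the path. The blind forecast that the transition state would be central holds: the transition state is central.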